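`C=CC[N+:6](=[CH2:9])[O-:7].C[C:1]#[CH:2]>>C=CC[N:6]1[CH2:9][CH:2]=[C:1](C)[O:7]1`

`C=CC[N+:6](=[CH2:9])[O-:7].CCO[C:1]#[CH:2]>>C=CC[N:6]1[CH2:9][CH:2]=[C:1](OCC)[O:7]1`

The two reactions drawn here belong to one class: read from left to right, each is a 1,3-dipolar cycloaddition of a nitrone to an alkyne.

One change separates the two drawings: the group on C1 of the alkyne is methyl in the methyl member and ethoxy in the ethoxy member, bound there through its oxygen. Everything else is shared. The nitrone has an allyl group on N6, a methylene end C9 double-bonded to N6, and O7 singly bound to N6; N6 is formally positive and O7 formally negative. The alkyne is terminal: C2 carries a hydrogen, C1 carries the varied group, and a triple bond joins them. Two bonds form in each reaction, C9-C2 and O7-C1. C9-N6 drops to a single bond, and C2-C1 goes from triple to double. No bond is drawn as breaking. Note for later: the varied group sits directly on a reacting atom. That atom is C1, the carbon of the new bond to O7. Each product is a neutral five-membered ring running N6, C9, C2, C1, O7 and back to N6, with the allyl group on N6.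

Both media use one set of geometries, optimised in the gas phase; every barrier below is an electronic energy at B3LYP-D3(BJ)/def2-SVP; a gap is called only where it is larger than 1.0 kcal/mol; the two barriers have the same kind of zero: the separated molecules.

In the gas phase the calculation gives 7.7 kcal/mol for the methyl member and 4.3 kcal/mol for the ethoxy member; the ethoxy member's is the lower by 3.4 kcal/mol.

In a conductor-like polarizable continuum model of toluene the barrier is 9.9 kcal/mol for the methyl member and 6.8 kcal/mol for the ethoxy member; the gap is 3.1 kcal/mol, and the lower barrier is the ethoxy member's.

The change from the gas phase to the conductor-like model of toluene moves the methyl member's barrier by +2.2 kcal/mol and the ethoxy member's by +2.5 kcal/mol; the ethoxy member's barrier less the methyl member's makes a gap of -3.4 kcal/mol before the change and of -3.1 kcal/mol after, a move of 0.3 kcal/mol.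

Over 266 counted pairs, made of 274 reactions of this class, barriers move by 2.2 kcal/mol in the median, gaps by 0.2 kcal/mol, each taken without its sign; in eight of ten pairs the gap moves by 0.4 kcal/mol at most; among the 183 pairs with a called gap in the gas phase the order is the same in the conductor-like model of toluene for 173, the other way round for none and too close to call for 10; this pair is one of those counted.

When a further pair of the class is taken up, the estimate of the gap in the conductor-like model of toluene is the gap in the gas phase, to within 0.4 kcal/mol in eight cases of ten; a single barrier is another matter: its median move, 2.2 kcal/mol, is at least twice the gap's, 0.2 kcal/mol; these numbers are on the change of medium alone, not on how true the continuum model is.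

This pair's own move of the gap, 0.3 kcal/mol, lies within the 0.4 kcal/mol that covers eight cases of ten; and the order stands: the lower barrier is the ethoxy member's in the gas phase and in the conductor-like model of toluene.

How often such an estimate holds was counted on some computed cases of the class; for further cases it may hold less often.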